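`COC(=O)[C:6]#[N+:7][S-:2].c1coc([C:9]2=[CH:5]CCC2)n1`

Which bonds have to be made and broken among C6, N7, S2, C5 and C9? Read them off the reaction as drawn: `COC(=O)[C:6]#[N+:7][S-:2].c1coc([C:9]2=[CH:5]CCC2)n1>>COC(=O)[C:6]1=[N:7][S:2][C@@H:5]2CCC[C@:9]12c1ncco1`. The step drawn here, read from left to right, is a 1,3-dipolar cycloaddition of a nitrile sulfide to an alkene.

Start with the two new bonds: C6-C9 forms and S2-C5 forms. And what is lost? Nothing breaks here. C6-N7 drops from a triple to a double bond, and C9-C5 drops to a single bond.

Now take the two molecules in turn. What is `COC(=O)[C:6]#[N+:7][S-:2]`? It is the nitrile sulfide, a chain of three atoms, C6, N7 and S2. As drawn, C6 is triply bonded to N7, N7 carries a formal positive charge, and S2 carries a formal negative charge. C6 bears a methyl ester group, attached through its carbonyl carbon, and S2 bears nothing beyond N7.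

The alkene, `[CH:5]1=[C:9](c2ncco2)CCC1`, is a cyclopentene whose ring double bond joins C9 and C5. What sits on those two atoms? C5 carries one hydrogen and a ring methylene. C9 carries a ring methylene and an oxazole ring, attached through the carbon between the oxazole oxygen and nitrogen. So C6, with its ester group, bonds to the carbon that holds the oxazole ring, and S2 bonds to the carbon that holds the hydrogen.

What is new in the product, `COC(=O)[C:6]1=[N:7][S:2][C@@H:5]2CCC[C@:9]12c1ncco1`? You now have a five-membered ring of C6, N7, S2, C5 and C9, fused to the carbocycle along C9-C5. C9 is a quaternary carbon bearing the oxazole ring, and C5 bears S2 and its hydrogen; both are drawn with defined stereochemistry.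

Both barriers are electronic energies in the gas phase, counted from the complex of the two partners, on geometries from B3LYP-D3(BJ)/def2-SVP. The two molecules first bind to a complex that lies 12.4 kcal/mol below them at B3LYP-D3(BJ)/def2-SVP; from the separated molecules the saddle point stands at 1.2 kcal/mol: the barriers here count from the complex, where the climb starts. The depth of the complex is no sharp number here: in a double-zeta basis close partners borrow each other's basis functions, and that lowers both the complex and the transition state by a few kcal/mol against the separated molecules. At B3LYP-D3(BJ)/def2-SVP this step's barrier is 13.6 kcal/mol, at ωB97M-V/def2-TZVP 14.5 kcal/mol: a move by +0.9 kcal/mol. Of its class 667 steps are computed alike: for them that move has a median of +2.8 kcal/mol, and eight of ten lie between +1.7 kcal/mol and +4.0 kcal/mol: this step lies under the lower end of that span. A next step of this class computed alike: its barrier at B3LYP-D3(BJ)/def2-SVP plus the class's median, give or take 1.2 kcal/mol, is what to expect at ωB97M-V/def2-TZVP: it held in eight of ten or more of these steps. For this step the sum did not come within the allowance: 16.4 kcal/mol, 1.9 kcal/mol from its barrier at ωB97M-V/def2-TZVP; without the median added the miss is 0.9 kcal/mol; this step is itself among the 667 steps counted.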